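`C/[CH:9]=[C:6](/N)C[C:2](O)=[O:3]`

Which bonds have to be made, and which cut down to single bonds, at C2, O3, C6 and C9 in `C/[CH:9]=[C:6](/N)C[C:2](O)=[O:3]>>C[C@H:9]1[O:3][C@@:2]2(O)C[C@:6]21N`? A carbon-carbon bond forms, a carbon-oxygen bond forms, a carbon-carbon double bond becomes a single bond and a carbon-oxygen double bond becomes a single bond: this step and the other members of its class, steps that start from one molecule, taken from a public data set and computed anew, share this pattern of bonds. In the steps of one class the same bonds change and the same ones share an atom; the members have at most 9 non-hydrogen atoms. You have one molecule here, an open-chain carboxylic acid with a carbon-carbon double bond in its chain. What does that chain look like? C9 carries a methyl group and one hydrogen, and it is double-bonded to C6. C6 carries an amino group and a methylene group, and that methylene group links it to C2. C2 is the carbon of the acid group: it bears a hydroxyl group and the doubly bonded O3. Which atoms have to meet, then? C2 and C6 are the two ends of the methylene link, and C2-C6 forms across it. O3 and C9 are the other pair, and C9-O3 forms. C6-C9 drops to a single bond, and C2-O3 drops to a single bond. What is new in the product? You now have two rings sharing C2-C6: a three-membered ring of C2, C6 and the methylene carbon, and a four-membered ring of C2, O3, C9 and C6. C2 bears O3 and its hydroxyl group, C6 bears the amino group, and C9 bears its methyl group and O3. Barriers from the minimum at the reactant end of the path, in electronic energy, in the gas phase, on geometries optimised at B3LYP-D3(BJ)/def2-SVP. Between M06-2X/def2-TZVP and ωB97M-V/def2-TZVP this step's barrier moves by -1.4 kcal/mol: from 84.1 kcal/mol to 82.7 kcal/mol. For that change the class's median is -1.8 kcal/mol over 118 steps computed alike; eight of ten lie between -2.7 kcal/mol and -0.7 kcal/mol; this step lies inside that span. For a next step computed alike expect the barrier at ωB97M-V/def2-TZVP within 1.1 kcal/mol of its barrier at M06-2X/def2-TZVP plus the class's median: of the steps counted, eight of ten or more bear that out. Taken as it is, this step's barrier at M06-2X/def2-TZVP misses the one at ωB97M-V/def2-TZVP by 1.4 kcal/mol; the sum with the median, 82.3 kcal/mol, is 0.4 kcal/mol off, within the allowance. The 118 steps counted include this step.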